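Notes on one step, drawn with labels: `Fc1cccc(C[C:6]#[CH:1])c1.C[B:5](Cl)[Cl:3]>>C[B:5](Cl)/[CH:1]=[C:6](/Cc1cccc(F)c1)[Cl:3]`. C1 is the terminal alkyne carbon and carries one hydrogen. C6, its partner in the triple bond, carries a methylene group that links it to a fluorophenyl ring, with the fluorine meta to that methylene. In the other molecule, B5 holds a methyl group and two chlorines, and one of those chlorines is Cl3. As drawn, from left to right, this step is a haloboration of an alkyne, boron and the halogen adding to one side over four centres. In the drawn product B5 is bonded to C1 and Cl3 to C6, so C1-B5 forms, C6-Cl3 forms and B5-Cl3 breaks. B5 keeps its methyl group and the other chlorine.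

How high is the climb to the saddle point of this step? And which number do I mean when I write "the barrier", once the kind of energy or the level of theory changes on the same structures?

Convention for these notes: unless something else is named, an energy here is an electronic energy at ωB97M-V/def2-TZVP on geometries from B3LYP-D3(BJ)/def2-SVP in the gas phase and a barrier is counted from the complex of the two partners. For this step the calculation gives an 18.4 kcal/mol barrier in electronic energy above the complex of the two partners at ωB97M-V/def2-TZVP//B3LYP-D3(BJ)/def2-SVP in the gas phase.

Now the kinds of energy, one at a time. Zero-point energy comes next, and the step stands at an 18.5 kcal/mol barrier in electronic energy with zero-point energy above the complex of the two partners at ωB97M-V/def2-TZVP//B3LYP-D3(BJ)/def2-SVP in the gas phase. Going from electronic energy to electronic energy with zero-point energy at B3LYP-D3(BJ)/def2-SVP in the gas phase moves the barrier, counted from the complex of the two partners, by 0.1 kcal/mol: the two values count as about the same.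

The enthalpy of activation is the enthalpy of the saddle point minus that of the starting complex: electronic energy with zero-point and thermal terms and the pressure-volume term. Here the step has a 17.2 kcal/mol barrier in enthalpy above the complex of the two partners at ωB97M-V/def2-TZVP//B3LYP-D3(BJ)/def2-SVP in the gas phase. Going from electronic energy to enthalpy at B3LYP-D3(BJ)/def2-SVP in the gas phase lowers the barrier, counted from the complex of the two partners, by 1.2 kcal/mol.

Free energy is next, and the calculation arrives at a 21.8 kcal/mol barrier in free energy (harmonic, 1 atm) above the complex of the two partners at ωB97M-V/def2-TZVP//B3LYP-D3(BJ)/def2-SVP in the gas phase. Going from electronic energy to free energy (harmonic, 1 atm) at B3LYP-D3(BJ)/def2-SVP in the gas phase raises the barrier, counted from the complex of the two partners, by 3.4 kcal/mol. On the other standard state the step has a 21.8 kcal/mol barrier in free energy (harmonic, 1 M) above the complex of the two partners at ωB97M-V/def2-TZVP//B3LYP-D3(BJ)/def2-SVP in the gas phase. Then the treatment of the low modes: this version has a 20.4 kcal/mol barrier in free energy (low modes after Grimme, 1 atm) above the complex of the two partners at ωB97M-V/def2-TZVP//B3LYP-D3(BJ)/def2-SVP in the gas phase. Going from electronic energy to free energy (low modes after Grimme, 1 atm) at B3LYP-D3(BJ)/def2-SVP in the gas phase raises the barrier, counted from the complex of the two partners, by 2.0 kcal/mol. Its counterpart on the other standard state is a 20.4 kcal/mol barrier in free energy (low modes after Grimme, 1 M) above the complex of the two partners at ωB97M-V/def2-TZVP//B3LYP-D3(BJ)/def2-SVP in the gas phase.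

Last comes the level of theory. Level after level on the same structures (the saddle point and the minima on both sides, from B3LYP-D3(BJ)/def2-SVP), the barrier in electronic energy above the complex of the two partners in the gas phase reads 16.1 kcal/mol at B3LYP-D3(BJ)/def2-SVP, 17.8 kcal/mol at B3LYP-D3(BJ)/def2-TZVP, 18.5 kcal/mol at M06-2X/6-31G(d), 19.8 kcal/mol at ωB97X-D/def2-TZVP and 18.4 kcal/mol at ωB97M-V/def2-TZVP.

Now each against the geometry's own level. With the same functional, going from B3LYP-D3(BJ)/def2-SVP to B3LYP-D3(BJ)/def2-TZVP//B3LYP-D3(BJ)/def2-SVP, in electronic energy in the gas phase, raises the barrier, counted from the complex of the two partners, by 1.7 kcal/mol. With a change of functional and basis, going from B3LYP-D3(BJ)/def2-SVP to M06-2X/6-31G(d)//B3LYP-D3(BJ)/def2-SVP, in electronic energy in the gas phase, raises the barrier, counted from the complex of the two partners, by 2.4 kcal/mol. For the remaining one, going from B3LYP-D3(BJ)/def2-SVP to ωB97X-D/def2-TZVP//B3LYP-D3(BJ)/def2-SVP, in electronic energy in the gas phase, raises the barrier, counted from the complex of the two partners, by 3.7 kcal/mol.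

Where does the step lead?

The step has a -13.1 kcal/mol reaction energy in electronic energy between the minima at the two ends of the path at ωB97M-V/def2-TZVP//B3LYP-D3(BJ)/def2-SVP in the gas phase.

It also has a -14.8 kcal/mol reaction energy in electronic energy between the minima at the two ends of the path at B3LYP-D3(BJ)/def2-SVP in the gas phase.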